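Look at what sits on the reacting atoms in `COC(=O)[C:6]#[N+:8][N-:3]C.CCO[C:1]#[CH:2]>>CCO[c:1]1[c:6](C(=O)OC)[n:8][n:3](C)[cH:2]1`. On the left, C6 carries the ester group and is bonded to N8, while N3 at the far end carries a methyl group. On the alkyne, C1 carries the ethoxy group and C2 carries a hydrogen. What must happen? Two bonds form, C6-C1 and N3-C2, so a five-membered ring closes.

The step drawn here, read from left to right, is a 1,3-dipolar cycloaddition of a nitrile imine to an alkyne.

Which ends should pair up? The forecaster reasoned that the ethoxy group would make C2 the electron-rich end of the alkyne. It argued that the ester group would make C6 the most electrophilic site of the dipole. The forecaster concluded that C2 and C6 would be the matched pair. It reasoned that the path drawn here would leave the strongest donor-acceptor interaction unused, and that this barrier would sit above the matched one. The forecaster thought that a nitrile imine would be very reactive, with small distortion costs.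

And the energy of the whole step? The forecaster reasoned that two pi bonds of linear, high-energy reactants would give way to two sigma bonds in a new ring. It judged the charge-separated dipole to be unstable, and it expected a strongly downhill step.

So how high is the barrier? Before any number, fix the ground: the level is ωB97M-V/def2-TZVP//B3LYP-D3(BJ)/def2-SVP in the gas phase, the energies are given in electronic energy and a barrier is counted from the separated molecules, unless something else is named. The calculation finds a 10.0 kcal/mol barrier at ωB97M-V/def2-TZVP//B3LYP-D3(BJ)/def2-SVP in the gas phase, in electronic energy, above the separated molecules. The blind forecast of 14.0 kcal/mol for the barrier in electronic energy above the separated molecules at ωB97M-V/def2-TZVP//B3LYP-D3(BJ)/def2-SVP in the gas phase was 4.0 kcal/mol too high.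

Where do you start counting? Count once more and you meet a 16.0 kcal/mol barrier at ωB97M-V/def2-TZVP//B3LYP-D3(BJ)/def2-SVP in the gas phase, in electronic energy, above the complex of the two partners. Counted from the complex of the two partners the barrier in electronic energy at B3LYP-D3(BJ)/def2-SVP in the gas phase is 9.1 kcal/mol higher than counted from the separated molecules. One caution: in a basis of this size each partner borrows the other's basis functions once the two are close, which lowers the complex and the transition state by a few kcal/mol against the separated molecules (basis-set superposition).

Now keep the geometries and change the method. On the geometries optimised at B3LYP-D3(BJ)/def2-SVP, the saddle point's and those of the minima on both sides, the barrier in electronic energy above the separated molecules in the gas phase comes to 5.9 kcal/mol at B3LYP-D3(BJ)/def2-SVP, 4.6 kcal/mol at B3LYP-D3(BJ)/6-31G(d), 12.3 kcal/mol at M06-2X/def2-TZVP, 10.7 kcal/mol at ωB97X-D/6-311+G(d,p) and 10.0 kcal/mol at ωB97M-V/def2-TZVP. What does each change amount to, set against the method of the geometries themselves? From B3LYP-D3(BJ)/def2-SVP to M06-2X/def2-TZVP//B3LYP-D3(BJ)/def2-SVP the barrier, counted from the separated molecules, rises by 6.4 kcal/mol; both barriers are in electronic energy in the gas phase. Next, from B3LYP-D3(BJ)/def2-SVP to ωB97X-D/6-311+G(d,p)//B3LYP-D3(BJ)/def2-SVP the barrier, counted from the separated molecules, rises by 4.8 kcal/mol; both barriers are in electronic energy in the gas phase. Then, from B3LYP-D3(BJ)/def2-SVP to B3LYP-D3(BJ)/6-31G(d)//B3LYP-D3(BJ)/def2-SVP the barrier, counted from the separated molecules, falls by 1.3 kcal/mol; both barriers are in electronic energy in the gas phase.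

What about a surrounding medium? At B3LYP-D3(BJ)/def2-SVP, in electronic energy, a conductor-like polarizable continuum model of acetonitrile in place of the gas phase raises the barrier, counted from the separated molecules, by 1.8 kcal/mol. Likewise, at B3LYP-D3(BJ)/def2-SVP, in electronic energy, the SMD (solvation model based on density) continuum model of acetonitrile in place of the gas phase raises the barrier, counted from the separated molecules, by 1.5 kcal/mol. Finally, at B3LYP-D3(BJ)/def2-SVP, in electronic energy, the SMD (solvation model based on density) continuum model of toluene in place of the gas phase moves the barrier, counted from the separated molecules, by 0.9 kcal/mol: the two values count as about the same.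

Where does the step lead? The path shows a reaction energy of -104.2 kcal/mol at B3LYP-D3(BJ)/def2-SVP in the gas phase, in electronic energy, between the minima at the two ends of the path. The step brings a reaction energy of -109.0 kcal/mol at ωB97M-V/def2-TZVP//B3LYP-D3(BJ)/def2-SVP in the gas phase, in electronic energy, between the minima at the two ends of the path. The calculation reports a reaction energy of -117.4 kcal/mol at ωB97M-V/def2-TZVP//B3LYP-D3(BJ)/def2-SVP in the gas phase, in electronic energy, between the separate, relaxed molecules of the two sides. The blind forecast of -84.0 kcal/mol for the reaction energy in electronic energy between the separate, relaxed molecules of the two sides at ωB97M-V/def2-TZVP//B3LYP-D3(BJ)/def2-SVP in the gas phase was 33.4 kcal/mol too high.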